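In `C[C@@H:8]([C:9](C1CC1)=[O:3])[Si:6](C)(C)C>>C/[CH:8]=[C:9](\C1CC1)[O:3][Si:6](C)(C)C` one bond has to be made, Si6-O3, and one has to be broken, Si6-C8.

The step drawn here, read from left to right, is a 1,3-shift of a silyl group from carbon to oxygen.

What is the reactant? The molecule `C[C@@H:8]([C:9](=[O:3])C1CC1)[Si:6](C)(C)C` is a ketone. Its carbonyl carbon C9 has a double bond to O3, a single bond to C8, and a single bond to a cyclopropyl group. The ring of that group has three carbon atoms. O3 has no partner other than C9.

What sits at C8 and at the silicon? C8 stands next to the carbonyl group and is a stereocentre, with four different partners: a methyl group, one hydrogen, C9 and Si6. Si6 carries three methyl groups, which makes it the silicon of a trimethylsilyl group, and C8 is its fourth carbon partner.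

Which other bonds change? The two bonds of the chain between C8 and O3 change their order: C8-C9 rises to a double bond, and C9-O3 drops to a single bond.

What is new in the product? The molecule `C/[CH:8]=[C:9](/[O:3][Si:6](C)(C)C)C1CC1` is a silyl enol ether. O3 now bears the trimethylsilyl group, and C8 is a stereocentre no longer: it bears the methyl group and one hydrogen at one end of the new double bond. The double bond is drawn with that methyl group on the same side as the cyclopropyl group on C9.

Both barriers count from the reactant at its lowest located minimum, at B3LYP-D3(BJ)/def2-SVP in the gas phase, with geometries and harmonic frequencies of that level; in this class one molecule passes through the saddle point.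

Vibrations keep half a quantum each even at absolute zero: the zero-point energy; its change on the way to the saddle point goes into the barrier.

The barrier goes from 32.2 kcal/mol in electronic energy to 31.1 kcal/mol with zero-point energy: by -1.1 kcal/mol.

Four in five of 135 counted reactions of the class show a correction from -1.2 kcal/mol to -0.8 kcal/mol, median -1.0 kcal/mol.

For a further reaction of the class: its electronic barrier less 1.0 kcal/mol, margin 0.2 kcal/mol: enough in at least four of five counted reactions.

32.2 kcal/mol less 1.0 kcal/mol leaves 31.2 kcal/mol; computed: 31.1 kcal/mol; the gap, 0.1 kcal/mol, lies inside the margin.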